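`N#CC[C:1]1=[CH:7][CH2:8][N:9]=[N:4][C@H:5]1c1ccccc1>>N#CC/[C:1]([CH:7]=[CH2:8])=[CH:5]\c1ccccc1.[N:9]#[N:4]`

`Cl[C:1]1=[CH:7][CH2:8][N:9]=[N:4][C@@H:5]1c1ccccc1>>Cl/[C:1]([CH:7]=[CH2:8])=[CH:5]\c1ccccc1.[N:9]#[N:4]`

The two reactions drawn here belong to one class: read from left to right, each is a retro-Diels-Alder loss of dinitrogen from a 3,6-dihydropyridazine to a diene.

A single change separates the two structures: the group on C1 is a cyanomethyl group in the cyanomethyl member and a chlorine atom in the chloro member. Each reactant is a six-membered ring that runs through C1, C7, C8, N9, N4 and C5 and closes back on C1. The ring holds two double bonds, C7-C1 and N4-N9. C8 is a methylene carbon, and C5 is a stereocentre that carries a hydrogen and a phenyl group. In both members two bonds break, C8-N9 and C5-N4, and no bond forms between atoms that stand apart in the reactant. Those two breaks release N4 and N9 from the ring as one unit, and the six-membered ring opens. C7-C1 drops to a single bond, C8-C7 and C1-C5 each rise to a double bond, and N4-N9 becomes a triple bond. The changed group stands on C1, an atom that keeps all of its neighbours. It lies on neither breaking bond, directly next to C5, which is one end of a breaking bond. The products are dinitrogen and an open-chain diene, in which C8 ends the chain as a terminal methylene carbon and the phenyl group stays on C5.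

The two barriers have one kind of zero: the reactant at its lowest located minimum; one set of geometries, from the gas phase, serves both media; every barrier below is an electronic energy at B3LYP-D3(BJ)/def2-SVP; no lower barrier is named where the two lie within 1.0 kcal/mol. The barriers in the gas phase are 8.5 kcal/mol for the cyanomethyl member and 7.5 kcal/mol for the chloro member; at 1.0 kcal/mol apart the two are too close to call. In a conductor-like polarizable continuum model of toluene, the cyanomethyl member has a barrier of 9.2 kcal/mol and the chloro member one of 7.7 kcal/mol: the chloro member has the lower one, by 1.5 kcal/mol. The barriers move by +0.7 kcal/mol for the cyanomethyl member and by +0.2 kcal/mol for the chloro member between the gas phase and the conductor-like model of toluene; taken as the chloro member's barrier less the cyanomethyl member's, the gap is -1.0 kcal/mol in the gas phase and -1.5 kcal/mol in the conductor-like model of toluene, a move of 0.5 kcal/mol. Over 315 counted pairs, made of 253 reactions of this class, barriers move by 1.1 kcal/mol in the median, gaps by 0.2 kcal/mol, each taken without its sign; in eight of ten pairs the gap moves by 0.4 kcal/mol at most; among the 144 pairs with a called gap in the gas phase the order is the same in the conductor-like model of toluene for 127, the other way round for none and too close to call for 17; this pair is one of those counted. Where a further pair of the class comes in, the gap in the gas phase stands for the gap in the conductor-like model of toluene, give or take 0.4 kcal/mol in eight cases of ten; a single barrier is another matter: its median move, 1.1 kcal/mol, is at least twice the gap's, 0.2 kcal/mol; how true the continuum model is lies outside these numbers. For this pair the gap's move is 0.5 kcal/mol: beyond the 0.4 kcal/mol of eight in ten; and an order that cannot be called in the gas phase is called in the conductor-like model of toluene: the lower barrier is the chloro member's.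

How often such an estimate holds was counted on some computed cases of the class; for further cases it may hold less often.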